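The structures as drawn: `n1cccnc1CNc1c2c(cccc2)nc(-c2cc(c[c:8]c2OC[CH:7]=[CH2:4])C#N)n1>>c1(c[c:8]2[CH2:4][CH:7]COc2c(c1)-c1nc(c2ccccc2n1)NCc1ncccn1)C#N`. C8 is the aryl carbon that carries the radical, and it bears no hydrogen. The ring carbon on one side of C8 holds an oxygen, and that oxygen carries the allyl group: a methylene, then C7 with its one hydrogen, then a double bond to C4, the terminal methylene. The ring carbon on the other side of C8 bears a hydrogen, and the cyano group stands on the carbon beyond it. The oxygen-bearing carbon's other ring neighbour carries a fused ring system with two ring nitrogens.

Which bonds have to change between the two drawn structures? In the product C8 is bonded to C4, so C4-C8 forms, and C4-C7 turns into a single bond. The radical sits on C7 in the product. The step is a closure of a six-membered ring by an aryl radical at an allyl group.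

How far apart are C4 and C8 in the transition state, and how much has the double bond between C4 and C7 stretched there? The optimised structures give C4-C7 measuring 1.32 Å at the reactant end. Next come a C4-C8 distance of 2.33 Å in the transition structure and a C4-C7 distance of 1.35 Å in the transition state. Then come a C4-C8 distance of 1.51 Å at the product end and a C4-C7 distance of 1.49 Å at the path's product end.

How high is the climb to that transition state, and where does the step finish? For the energies, the zero is the path's first minimum, in gas-phase electronic energy. Behind both geometries and energies stands OrbMol v2 (a neural network potential). The computation gives a barrier of 3.9 kcal/mol. The ring closure comes with a -41.0 kcal/mol reaction energy from one end of the path to the other. One initial conformer underlies the barrier. The potential was trained to match ωB97M-V in def2-TZVPD.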